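`O=C(c1ccc([C:5]2=[CH:8][C:4](=[O:7])[C:9](=[O:1])[O:6]2)cc1)C(F)(F)F>>O=C(c1ccc([C:5]([CH:8]=[C:4]=[O:7])=[O:6])cc1)C(F)(F)F.[C-:9]#[O+:1]`

`c1cncc(-c2ccc([C:5]3=[CH:8][C:4](=[O:7])[C:9](=[O:1])[O:6]3)cc2)c1>>c1cncc(-c2ccc([C:5]([CH:8]=[C:4]=[O:7])=[O:6])cc2)c1.[C-:9]#[O+:1]`

The two reactions shown share their class: either one, taken from left to right as drawn, is a loss of carbon monoxide from a furan-2,3-dione to an alpha-oxoketene.

One group is changed between the two structures: the trifluoroacetyl member carries a trifluoroacetyl group where the 3-pyridyl member carries a 3-pyridyl ring. On the left-hand side of each reaction stands one molecule, a five-membered ring with two neighbouring carbonyl groups and a para-substituted benzene ring attached to it. On the right-hand side stand two molecules, an open-chain alpha-oxoketene and carbon monoxide.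

In both members, the right-hand side has lost two bonds of the left-hand ring, O6-C9 and C9-C4. C9 and O1 make up the carbon monoxide, with C9-O1 a triple bond where the left-hand side has a double bond. In the alpha-oxoketene, O6-C5 rises to a double bond, which makes C5 a ketone carbon. C4-C8 also rises to a double bond, giving the ketene unit of C8, C4 and O7, and C8-C5 drops to a single bond. No two atoms that are unbonded on the left-hand side are bonded on the right-hand side.

The changed group sits neither on one of these atoms nor next to one. On both sides of the arrow it stands further off, on the benzene ring, para to the ring carbon that carries C5. The benzene ring lies between the group and C5.

The structures of reactants and products were optimised once, at B3LYP-D3(BJ)/def2-SVP, and their harmonic frequencies come from that level too; neither the level nor the medium changes: each number is a reaction energy at B3LYP-D3(BJ)/def2-SVP in the gas phase; which member has the lower, that is the more negative, reaction energy is said only for differences above 1.0 kcal/mol; a reaction energy is, for both members, the difference between the separate, relaxed molecules of the two sides, left-hand side subtracted from right-hand side; the conditions behind a free energy are an ideal gas at 1 atm for each molecule, and 298.15 K; where one molecule becomes two, vibration is traded for the free motion of a further molecule, and the entropy so gained puts the reaction energy in free energy below the electronic one.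

The trifluoroacetyl member's reaction energy in electronic energy amounts to 21.5 kcal/mol, the 3-pyridyl member's to 22.6 kcal/mol; the two differ by 1.1 kcal/mol, with the trifluoroacetyl member the lower.

In free energy the trifluoroacetyl member shows a reaction energy of 5.4 kcal/mol, the 3-pyridyl member one of 6.5 kcal/mol: a difference of 1.1 kcal/mol, and the trifluoroacetyl member lies lower.

On paper, the 3-pyridyl member's reaction forwards and the trifluoroacetyl member's backwards add up to an exchange, whose energy is the 3-pyridyl member's reaction energy less the trifluoroacetyl member's.

From electronic energy to free energy, -16.1 kcal/mol is the shift of the trifluoroacetyl member's reaction energy and -16.1 kcal/mol that of the 3-pyridyl member's: the difference stays at +1.1 kcal/mol, the same to the tenth.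

For 387 counted pairs from 281 reactions of the class, a pair's difference changes by a median of 0.3 kcal/mol, against 15.7 kcal/mol for a reaction energy alone, both as sizes; in eight pairs out of ten the change is 0.6 kcal/mol or less; a lower member is named in electronic energy in 227 pairs; in free energy that member stays lower in 219, gives way in none, and the call is too close in 8; this pair is one of the pairs counted for the class.

For a pair of the class that was not counted, the difference in electronic energy is kept as the estimate in free energy, with 0.6 kcal/mol either way covering eight cases out of ten; in 219 of the 227 ranked pairs the lower member stays the same; one reaction energy alone shifts by 15.7 kcal/mol in the median, at least double the 0.3 kcal/mol of a difference; whether the harmonic treatment is right in itself, these counts do not say.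

In this pair the difference is the same to the tenth at both settings, within the rule's 0.6 kcal/mol; the ranking is the same both times: the trifluoroacetyl member lies lower in electronic energy and in free energy.

How often such an estimate holds was counted on some computed cases of the class; for further cases it may hold less often.

On the same geometries the more reliable ωB97M-V/def2-TZVP gives electronic reaction energies of +13.4 kcal/mol for the trifluoroacetyl member and +14.4 kcal/mol for the 3-pyridyl member. In free energy that makes -2.7 kcal/mol for the trifluoroacetyl member, which is downhill, not uphill.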